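`CO[B:7](OC)[CH2:5][C:6]#[CH:8].FC(F)[CH:9]=[O:2]>>CO[B:7](OC)[O:2][C@H:9](C(F)F)[CH:8]=[C:6]=[CH2:5]`

`CO[B:7](OC)[CH2:5][C:6]#[CH:8].CCC[CH:9]=[O:2]>>CCC[C@H:9]([CH:8]=[C:6]=[CH2:5])[O:2][B:7](OC)OC`

Taken from left to right as drawn, each of the two reactions is a propargylboration of an aldehyde, in which the far end of the triple bond takes the carbonyl carbon over a ring of six.

Both reactions start from the same boron compound, and in both an aldehyde stands beside it on the left-hand side. In the boron compound, the methylene carbon C5 is bonded to B7, which carries two methoxy groups; C5 is also joined to C6, and C6 is triple-bonded to the terminal carbon C8. In the aldehyde, C9 is double-bonded to O2.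

On the right-hand side of each reaction there is one molecule: an allene made up of C5, C6 and C8, with C8 bonded to C9, and C9 linked through O2 to B7, so boron carries three oxygens. The new bonds are C8-C9 and B7-O2. C5-B7 is gone. As drawn, C6-C5 rises to a double bond, C8-C6 is a double bond on the right-hand side, and O2-C9 drops to a single bond.

The one group that changes stands on C9: a difluoromethyl group in the difluoromethyl member, a propyl group in the propyl member. On both sides it sits directly on C9, an atom whose bonds change. The two fluorines stand on the group's own carbon, next to C9. The propyl group is a straight chain of three carbons, attached to C9 at its end.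

The four numbers rest on the structures optimised at B3LYP-D3(BJ)/def2-SVP; only the level changes; the reaction energies stay electronic and in the gas phase; right-hand side less left-hand side, taken between the separate, relaxed molecules of the two sides: that is either member's reaction energy; two reaction energies within 1.0 kcal/mol of each other are too close to call; otherwise the more negative one is named as the lower.

The difluoromethyl member's reaction energy at B3LYP-D3(BJ)/def2-SVP amounts to -55.8 kcal/mol, the propyl member's to -47.5 kcal/mol: a difference of 8.3 kcal/mol, and the difluoromethyl member lies lower.

The difluoromethyl member has a reaction energy of -51.1 kcal/mol at ωB97M-V/def2-TZVP, the propyl member one of -43.5 kcal/mol; the difference comes to 7.6 kcal/mol, and the lower value belongs to the difluoromethyl member.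

The difference, the propyl member's reaction energy less the difluoromethyl member's, is what a formal exchange would cost or give: the propyl member's reaction forwards together with the difluoromethyl member's backwards.

Between B3LYP-D3(BJ)/def2-SVP and ωB97M-V/def2-TZVP the shifts in reaction energy are +4.7 kcal/mol for the difluoromethyl member, +4.0 kcal/mol for the propyl member; with its sign, the difference is +8.3 kcal/mol before and +7.6 kcal/mol after the change, 0.7 kcal/mol apart.

The count for this class covers 37 pairs built from 41 reactions: the median sizes are 3.8 kcal/mol for the shift of a reaction energy and 0.5 kcal/mol for the change of a difference; in eight pairs out of ten the change stays at 1.5 kcal/mol or less; for the 26 pairs that can be ranked at B3LYP-D3(BJ)/def2-SVP, the ranking at ωB97M-V/def2-TZVP is the same in 24, reversed in none and too close to call in 2; the pairs counted for the class include this pair.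

For a pair of the class that was not counted, the difference at B3LYP-D3(BJ)/def2-SVP serves as the estimate at ωB97M-V/def2-TZVP, to within 1.5 kcal/mol eight times out of ten; of the 26 ranked pairs the ranking survives in 24; single reaction energies are shifted at least twice as much, 3.8 kcal/mol against 0.5 kcal/mol in the median; the 1.5 kcal/mol reflects how the differences scatter, not how accurate either level is.

The rule, applied to this pair, misses by 0.7 kcal/mol, within the 1.5 kcal/mol allowed; and the difluoromethyl member keeps the lower reaction energy from B3LYP-D3(BJ)/def2-SVP to ωB97M-V/def2-TZVP.

How often such an estimate holds was counted on some computed cases of the class; for further cases it may hold less often.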